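What may be taken from the drawing alone, before any number? Here is the step: `O=C1C=C(Nc2ccccc2)C(=O)C=C1N(c1ccccc1)[C:6]([O:1][C:5]([CH3:9])(C)C)=[O:2]>>[CH2:9]=[C:5](C)C.c1cc(N([C:6](=[O:1])[OH:2])C2=CC(=O)C(Nc3ccccc3)=CC2=O)ccc1`. C5 is the carbon of the tert-butyl group that bears O1; C9 is one of its three methyl carbons, and H9 is one of the hydrogens on C9. O1 is the singly bonded oxygen on the carbonyl carbon C6, and O2 is the doubly bonded one. The third partner of C6 is a nitrogen. That nitrogen carries a phenyl ring and a six-membered ring with two carbonyl groups, and this ring also bears a phenylamino group. As drawn, the step is a loss of isobutene from a tert-butyl carbamate.

What must change? C5-O1 breaks, C9-H9 breaks and O2-H9 forms. In the drawing C5-C9 becomes double, O1-C6 becomes a double bond, and C6-O2 turns into a single bond. H9 sits on C9 in the reactant and on O2 in the product.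

All of that is bookkeeping. Has C5-O1 gone further than C9-H9 at the saddle point? Has O2-H9 begun to form there? How much double-bond character do the other three bonds carry? The drawing is silent on all three questions.

Distances are the first thing to ask for. The reactant has C5-O1 at 1.47 Å at the reactant end and a C9-H9 distance of 1.09 Å at the reactant end. The saddle point shows O2-H9 at 1.41 Å and C5-O1 at 2.25 Å and C9-H9 at 1.25 Å. The product has O2-H9 measuring 0.98 Å at the path's product end.

How much bonding do those distances stand for? Here bond orders are Wiberg's, computed with GFN2-xTB. At the saddle point the calculation yields a C5-O1 bond order of 0.16 at the saddle and a C9-H9 bond order of 0.54. The forming bond shows an O2-H9 bond order of 0.27. And the three bonds drawn as changing between single and double? They show a C6-O2 bond order of 1.38, an O1-C6 bond order of 1.49 and a C5-C9 bond order of 1.37.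

How high is this saddle point? One note on terms comes before any figure: energies are gas-phase free energy (low modes after Grimme, at 298 K and 1 atm), counted from the starting minimum. Both geometries and energies were produced by OrbMol v2, a neural network potential. The potential mimics ωB97M-V/def2-TZVPD. Electronic energies were corrected by a small network trained on similar steps at the potential's target DFT level. The computation returns a barrier of 35.7 kcal/mol. A single starting conformer underlies the barrier.

And where does the step finish? The step comes out with a 9.9 kcal/mol reaction energy between the minima at either end, the products lying together as one complex. Thermal terms stem from the potential without the correction.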